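Let us put the step on the board: `COC[C:1]1=[CH:6][C:8](=O)[C@H:5]1F>>COC/[C:1]([CH:6]=[C:8]=O)=[CH:5]/F`.

We start with what sits where. C1 carries a methoxymethyl group and is doubly bonded to C6, which has one hydrogen. C5 carries fluorine and one hydrogen and stands next to the carbonyl carbon C8. The ring as drawn has four members: C1, C6, C8 and C5. On the right of the arrow that ring is gone. C8-C5 breaks. C8-C6 rises to a double bond, and the chain now ends in C8 with its oxygen. C1-C5 rises to a double bond, and C6-C1 drops to a single bond.

As drawn, from left to right, this step is an electrocyclic ring opening of a cyclobutenone to a vinylketene.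

Now the questions we want on the board. How high is the saddle point of this step above the reactant? What reaction energy goes with it? How far do those numbers differ from level to level?

The saddle point and the minima on both sides are optimised at B3LYP-D3(BJ)/def2-SVP, and each further level we take up is a single point on those geometries. The level is B3LYP-D3(BJ)/def2-SVP in the gas phase and the energies are given in electronic energy, unless something else is named; a barrier is counted from the reactant at its lowest located minimum.

Starting with the geometry's own level, the calculation finds a barrier in electronic energy above the reactant at its lowest located minimum at B3LYP-D3(BJ)/def2-SVP in the gas phase that comes to 33.5 kcal/mol. For the step as a whole we write down a -7.7 kcal/mol reaction energy in electronic energy between the separate, relaxed molecules of the two sides at B3LYP-D3(BJ)/def2-SVP in the gas phase.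

Now the other levels, one name at a time. We begin with PBE0-D3(BJ)/def2-SVP, which yields a barrier in electronic energy above the reactant at its lowest located minimum at PBE0-D3(BJ)/def2-SVP//B3LYP-D3(BJ)/def2-SVP in the gas phase that comes to 36.3 kcal/mol. Beside it goes a -3.5 kcal/mol reaction energy in electronic energy between the separate, relaxed molecules of the two sides at PBE0-D3(BJ)/def2-SVP//B3LYP-D3(BJ)/def2-SVP in the gas phase. In electronic energy in the gas phase, the change from B3LYP-D3(BJ)/def2-SVP to PBE0-D3(BJ)/def2-SVP//B3LYP-D3(BJ)/def2-SVP raises the barrier, counted from the reactant at its lowest located minimum, by 2.8 kcal/mol.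

The next level keeps that name and changes the basis set: PBE0-D3(BJ)/def2-TZVP yields a barrier in electronic energy above the reactant at its lowest located minimum at PBE0-D3(BJ)/def2-TZVP//B3LYP-D3(BJ)/def2-SVP in the gas phase that comes to 35.1 kcal/mol. With it we note a -4.2 kcal/mol reaction energy in electronic energy between the separate, relaxed molecules of the two sides at PBE0-D3(BJ)/def2-TZVP//B3LYP-D3(BJ)/def2-SVP in the gas phase. In electronic energy in the gas phase, the change from B3LYP-D3(BJ)/def2-SVP to PBE0-D3(BJ)/def2-TZVP//B3LYP-D3(BJ)/def2-SVP raises the barrier, counted from the reactant at its lowest located minimum, by 1.6 kcal/mol.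

Another name comes up with ωB97X-D/6-311+G(d,p), which yields a barrier in electronic energy above the reactant at its lowest located minimum at ωB97X-D/6-311+G(d,p)//B3LYP-D3(BJ)/def2-SVP in the gas phase that comes to 37.6 kcal/mol. Under it we write a -3.2 kcal/mol reaction energy in electronic energy between the separate, relaxed molecules of the two sides at ωB97X-D/6-311+G(d,p)//B3LYP-D3(BJ)/def2-SVP in the gas phase. In electronic energy in the gas phase, the change from B3LYP-D3(BJ)/def2-SVP to ωB97X-D/6-311+G(d,p)//B3LYP-D3(BJ)/def2-SVP raises the barrier, counted from the reactant at its lowest located minimum, by 4.0 kcal/mol.

That name also comes with a second basis set, and ωB97X-D/def2-TZVP yields a barrier in electronic energy above the reactant at its lowest located minimum at ωB97X-D/def2-TZVP//B3LYP-D3(BJ)/def2-SVP in the gas phase that comes to 37.1 kcal/mol. Its companion is a -4.2 kcal/mol reaction energy in electronic energy between the separate, relaxed molecules of the two sides at ωB97X-D/def2-TZVP//B3LYP-D3(BJ)/def2-SVP in the gas phase. In electronic energy in the gas phase, the change from B3LYP-D3(BJ)/def2-SVP to ωB97X-D/def2-TZVP//B3LYP-D3(BJ)/def2-SVP raises the barrier, counted from the reactant at its lowest located minimum, by 3.6 kcal/mol.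

The board ends with ωB97M-V/def2-TZVP, which yields a barrier in electronic energy above the reactant at its lowest located minimum at ωB97M-V/def2-TZVP//B3LYP-D3(BJ)/def2-SVP in the gas phase that comes to 36.6 kcal/mol. Alongside stands a -4.6 kcal/mol reaction energy in electronic energy between the separate, relaxed molecules of the two sides at ωB97M-V/def2-TZVP//B3LYP-D3(BJ)/def2-SVP in the gas phase. In electronic energy in the gas phase, the change from B3LYP-D3(BJ)/def2-SVP to ωB97M-V/def2-TZVP//B3LYP-D3(BJ)/def2-SVP raises the barrier, counted from the reactant at its lowest located minimum, by 3.0 kcal/mol.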